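Note to self, for when this one has slipped my mind: start from the drawing and from what stands around the reacting atoms. `[H]/N=[C:8](\[NH:7][C:1](=C)N)[N:3](C)C>>[H]/N=[C:8](\[NH-:7])[N+:3](C)(C)[C:1](=C)N`

On the left, C8 is bonded to three nitrogens: a doubly bonded nitrogen with its hydrogen, N7, and N3. N3 carries two methyl groups. N7 carries one hydrogen and links C8 to C1. C1 has a methylene end and an amino group. N7 and N3 are both bonded to C8, and only N7 is bonded to C1.

On the right, C1 stands on N3, still with its methylene end and its amino group. N3 now has four carbons around it and a formal positive charge. N7 keeps its hydrogen and carries a formal negative charge. The reactant as drawn has no formal charges at all. Reading one side against the other: N3-C1 forms and N7-C1 breaks. C1 with its two groups passes from one nitrogen to the other, across C8. At the saddle point the reacting atoms N3, C1, N7 and C8 form a ring of four atoms.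

The saddle point and the minima on both sides were optimised at B3LYP-D3(BJ)/def2-SVP, and every other level here is a single point on those structures. What I want to keep is how far the number differs from level to level. Which way does each single point shift the barrier, and by how much? How high is the barrier at each level? And what energy separates the two ends of the path?

Unless something else is named, an energy here is an electronic energy at B3LYP-D3(BJ)/def2-SVP in the gas phase, and a barrier is counted from the minimum at the reactant end of the path.

There are three single points to go through, one functional after another, and the shifts come before the barriers themselves. To begin, set against B3LYP-D3(BJ)/def2-SVP, B3LYP/def2-SVP//B3LYP-D3(BJ)/def2-SVP raises the barrier, counted from the minimum at the reactant end of the path, by 1.6 kcal/mol, both in electronic energy in the gas phase. Next in line, set against B3LYP-D3(BJ)/def2-SVP, M06-2X/def2-TZVP//B3LYP-D3(BJ)/def2-SVP lowers the barrier, counted from the minimum at the reactant end of the path, by 1.2 kcal/mol, both in electronic energy in the gas phase. And for the last of the three, set against B3LYP-D3(BJ)/def2-SVP, ωB97M-V/def2-TZVP//B3LYP-D3(BJ)/def2-SVP lowers the barrier, counted from the minimum at the reactant end of the path, by 2.2 kcal/mol, both in electronic energy in the gas phase.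

Now the heights themselves, in the same order, headed by the level of the optimisation. With the saddle point and the minima on both sides kept as optimised at B3LYP-D3(BJ)/def2-SVP, the barrier in electronic energy above the minimum at the reactant end of the path in the gas phase comes to 62.9 kcal/mol at B3LYP-D3(BJ)/def2-SVP, 64.4 kcal/mol at B3LYP/def2-SVP, 61.6 kcal/mol at M06-2X/def2-TZVP and 60.6 kcal/mol at ωB97M-V/def2-TZVP.

That leaves the other end of the path, the minimum with the charges of the drawn product on N3 and N7. What separates it from the reactant minimum? At the level of the optimisation, the calculation has a reaction energy of 35.0 kcal/mol in electronic energy between the minima at the two ends of the path at B3LYP-D3(BJ)/def2-SVP in the gas phase. The first single point comes to a reaction energy of 37.6 kcal/mol in electronic energy between the minima at the two ends of the path at B3LYP/def2-SVP//B3LYP-D3(BJ)/def2-SVP in the gas phase. The second gives a reaction energy of 31.7 kcal/mol in electronic energy between the minima at the two ends of the path at M06-2X/def2-TZVP//B3LYP-D3(BJ)/def2-SVP in the gas phase. The third gives a reaction energy of 32.2 kcal/mol in electronic energy between the minima at the two ends of the path at ωB97M-V/def2-TZVP//B3LYP-D3(BJ)/def2-SVP in the gas phase.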